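Let me look at what is drawn. The diene is `Br[C:3]([CH:6]=[CH2:5])=[CH2:1]`. Bromine sits on C3, an inner carbon, and C3 is double-bonded to the end carbon C1. C6 is the other inner carbon. It carries a hydrogen and is double-bonded to the end carbon C5. The partner is `CO/[CH:9]=[CH:7]/[N+](=O)[O-]`. Its double bond joins C9 and C7. A methoxy group sits on C9 and a nitro group on C7, with a positive charge drawn on nitrogen and a negative charge on one oxygen. Both ends of the diene differ, and both ends of the partner differ.

Two bonds form, and a ring of six carbons closes. I see two ways to pair the ends. In one pairing, C5 bonds to C9 and C1 bonds to C7: `Br[C:3]([CH:6]=[CH2:5])=[CH2:1].CO/[CH:9]=[CH:7]/[N+](=O)[O-]>>CO[C@@H:9]1[CH2:5][CH:6]=[C:3](Br)[CH2:1][C@H:7]1[N+](=O)[O-]`. This pairing goes by the name meta. The ring then runs from C7 through C1 to the bromine-bearing C3. In the other pairing, C5 bonds to C7 and C1 bonds to C9: `Br[C:3]([CH:6]=[CH2:5])=[CH2:1].CO/[CH:9]=[CH:7]/[N+](=O)[O-]>>CO[C@H:9]1[CH2:1][C:3](Br)=[CH:6][CH2:5][C@@H:7]1[N+](=O)[O-]`. This one goes by the name para, and the ring runs from C9 through C1 to C3.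

The remaining changes are shared. C6-C3 rises to a double bond, while C3-C1, C5-C6 and C9-C7 each drop to a single bond. Each pairing also comes with two shapes of transition state, endo and exo. I count four paths: endo meta, endo para, exo meta and exo para.

I have three open questions. Which new bond is the shorter at each transition state? How high is each barrier? Does anything at the transition states separate the paths?

Before I go through the geometries, I fix my terms: bond orders are Wiberg bond orders in the IAO basis and charges are IAO charges, at B3LYP-D3(BJ)/def2-SVP.

I start with endo meta, where C5-C9 at the transition state of the endo meta path, 2.16 Å, is shorter than C1-C7, 2.24 Å. Endo para is next: C5-C7 at the transition state of the endo para path, 2.27 Å, is longer than C1-C9, 2.14 Å. Now I turn to exo meta: C5-C9 at the transition state of the exo meta path, 2.14 Å, is shorter than C1-C7, 2.25 Å. C5-C9 and C1-C7 are about equally far along at the transition state of the exo meta path. Exo para remains: C5-C7 at the transition state of the exo para path, 2.30 Å, is longer than C1-C9, 2.10 Å. How far along are the four structures on the whole? The transition state is early in all four paths.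

Now the heights. Energies are given in electronic energy at ωB97M-V/def2-TZVP//B3LYP-D3(BJ)/def2-SVP in the gas phase, unless something else is named, and a barrier is counted from the separated molecules. Taking the paths in turn, I get a barrier of 24.2 kcal/mol in electronic energy above the separated molecules at ωB97M-V/def2-TZVP//B3LYP-D3(BJ)/def2-SVP in the gas phase on the endo meta path. Next comes a barrier of 23.0 kcal/mol in electronic energy above the separated molecules at ωB97M-V/def2-TZVP//B3LYP-D3(BJ)/def2-SVP in the gas phase on the endo para path. Then I have a barrier of 21.9 kcal/mol in electronic energy above the separated molecules at ωB97M-V/def2-TZVP//B3LYP-D3(BJ)/def2-SVP in the gas phase on the exo meta path. The fourth is a barrier of 22.1 kcal/mol in electronic energy above the separated molecules at ωB97M-V/def2-TZVP//B3LYP-D3(BJ)/def2-SVP in the gas phase on the exo para path.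

Can I name one path? The exo meta path and the exo para path lie too close to name a winner. I put the two exo paths side by side: the barrier in electronic energy above the separated molecules at ωB97M-V/def2-TZVP//B3LYP-D3(BJ)/def2-SVP in the gas phase of the exo para path and that of the exo meta path lie 0.2 kcal/mol apart, which counts as about the same. Now I hold the meta pairing fixed and change the shape: going from the exo meta path to the endo meta path raises the barrier in electronic energy above the separated molecules at ωB97M-V/def2-TZVP//B3LYP-D3(BJ)/def2-SVP in the gas phase by 2.3 kcal/mol, from 21.9 kcal/mol to 24.2 kcal/mol. The endo para path still needs placing: going from the endo para path to the exo meta path lowers the barrier in electronic energy above the separated molecules at ωB97M-V/def2-TZVP//B3LYP-D3(BJ)/def2-SVP in the gas phase by 1.1 kcal/mol, from 23.0 kcal/mol to 21.9 kcal/mol. The four paths span a range of 2.3 kcal/mol between the lowest and the highest value of the barrier in electronic energy above the separated molecules at ωB97M-V/def2-TZVP//B3LYP-D3(BJ)/def2-SVP in the gas phase in the series.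

What about the products? In rising order of the reaction energy in electronic energy between the separate, relaxed molecules of the two sides at ωB97M-V/def2-TZVP//B3LYP-D3(BJ)/def2-SVP in the gas phase: the endo para path, -46.1 kcal/mol, and the exo para path, -46.1 kcal/mol, and the endo meta path, -45.7 kcal/mol, and the exo meta path, -45.7 kcal/mol, about the same.

One atom remains to check. C1 bonds to C7 in the meta pairing and to C9 in the para pairing. I look at its charge. In rising order of the charge on C1 at the transition state: the endo para path, -0.28 e, and the exo para path, -0.28 e, about the same; the endo meta path, -0.25 e, and the exo meta path, -0.25 e, about the same.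

Does the charge on C1 at the transition state go along with the barrier?

Among the four paths, in two of the three pairs that differ in both, the lower barrier in electronic energy above the separated molecules at ωB97M-V/def2-TZVP//B3LYP-D3(BJ)/def2-SVP in the gas phase goes with the more negative charge on C1 at the transition state, in the other one with the less negative: the two do not go one way together; in one further pair the barrier differs though that charge does not.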